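What does the drawing show before anything is computed? `C/[N:6]=[N+:8](\C)[N-:7]C(=O)C(F)(F)F` is a chain of three nitrogens. N6 at one end carries a methyl group, the central N8 carries a second methyl group and the formal positive charge, and N7 at the other end carries the formal negative charge and a trifluoroacetyl group. `[CH:3]#[C:5]CC` is a terminal alkyne: C5 bears an ethyl group and C3 bears a hydrogen. Each end of the nitrogen chain must find one alkyne carbon, and there are two ways to do that. Path 1 joins N6 to C3 and N7 to C5 and ends at `CC[C:5]1=[CH:3][N:6](C)[N:8](C)[N:7]1C(=O)C(F)(F)F`. Path 2 joins N6 to C5 and N7 to C3 and ends at `CCC1=CN(C(=O)C(F)(F)F)N(C)N1C`. Both products hold a five-membered ring. What has to be known, then, is the height of each barrier from a common zero, and what each saddle point looks like.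

From the structures alone the forecaster reasoned that the trifluoroacetyl group would drain negative charge from N7 and, probably mistakenly, that this would leave that end of the chain electrophilic; the electrophilic end is more likely N6. It reasoned that the alkyne would donate into the chain through C3 and that C3 should be the most accessible carbon. It reasoned that C3 should then bond to N7 in the pairing of path 2. The forecaster reasoned as well that path 1 would set the ethyl group and the trifluoroacetyl group on neighbouring ring atoms, and that this would burden the transition state. The forecaster expected that path 2 would have the lower barrier, and that the gap between the two barriers would be moderate.

Energies are given in electronic energy at ωB97M-V/def2-TZVP//B3LYP-D3(BJ)/def2-SVP in the gas phase, unless something else is named, and a barrier is counted from the separated molecules. As to the two barriers themselves, the blind forecast that path 2 would have the lower barrier does not hold: the barrier in electronic energy above the separated molecules at ωB97M-V/def2-TZVP//B3LYP-D3(BJ)/def2-SVP in the gas phase on path 1, 12.1 kcal/mol, is lower than that on path 2, 13.3 kcal/mol. The blind forecast of 2.5 kcal/mol for the gap by which path 2 would lie below the other, both barriers taken in electronic energy above the separated molecules at ωB97M-V/def2-TZVP//B3LYP-D3(BJ)/def2-SVP in the gas phase, came out 3.7 kcal/mol too large.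

Two energies say nothing yet about geometry, and the next thing to ask for is the shape of each saddle point. Each transition state holds the reacting atoms in a ring of five. By bond order is meant the Wiberg bond order in the IAO basis, by charge the IAO charge, at B3LYP-D3(BJ)/def2-SVP. Do the two new bonds stand at equal distances on each path? N7-C5 at the transition state of path 1, 2.27 Å, is longer than N6-C3, 2.06 Å. N6-C5 at the transition state of path 2, 2.16 Å, and N7-C3, 2.14 Å, are about the same, and N7-C3 and N6-C5 are about equally far along at the transition state of path 2. And how far along the way from the starting molecules do these saddle points lie? The transition state is early in both paths.

With the geometries in hand, the question of the two paths can be put plainly. Path 1 is favoured over path 2, of the paths computed. What is the size of the separation? The barrier in electronic energy above the separated molecules at ωB97M-V/def2-TZVP//B3LYP-D3(BJ)/def2-SVP in the gas phase of path 2 lies 1.2 kcal/mol above that of path 1.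

What else sets the two transition states apart? The charges are the next thing to inspect, beginning with the nitrogen that carries the trifluoroacetyl group. The charge on N7 at the transition state of path 2, -0.24 e, is more positive than that at the transition state of path 1, -0.27 e. The opposite end of the chain has N6 with a charge of -0.18 e at the transition state of path 1 beside N6 with a charge of -0.20 e at the transition state of path 2. Among the alkyne carbons, one finds C3 with a charge of -0.23 e at the transition state of path 1 beside C5 with a charge of 0.01 e. The other saddle point has C3 with a charge of -0.20 e at the transition state of path 2 beside C5 with a charge of -0.03 e.

A sceptic also asks where the two products lie. The reaction energy in electronic energy between the separate, relaxed molecules of the two sides at ωB97M-V/def2-TZVP//B3LYP-D3(BJ)/def2-SVP in the gas phase on path 2, -61.2 kcal/mol, is higher than that on path 1, -62.7 kcal/mol. One more check remains: what do the same two barriers look like at the geometry's own level? The barrier in electronic energy above the separated molecules at B3LYP-D3(BJ)/def2-SVP in the gas phase on path 1, 5.4 kcal/mol, is lower than that on path 2, 7.2 kcal/mol.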